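The forecaster's first thought on seeing `CC(C)/[CH:7]=[S+:9]/[O-:3].CC(=O)OCC[C:5]#[CH:4]>>CC(=O)OCC[C:5]1=[CH:4][C@H:7](C(C)C)[S:9][O:3]1` was that a three-atom chain should add across a triple bond and close a ring. As drawn, from left to right, this step is a 1,3-dipolar cycloaddition of a sulfine (a thiocarbonyl oxide) to an alkyne. Partner A is `CC(C)/[CH:7]=[S+:9]/[O-:3]`, which bears O3, C7 and S9, and partner B is `[CH:4]#[C:5]CCOC(C)=O`, which bears C4 and C5.

Read the drawing from the left. C7 carries one hydrogen and an isopropyl group, and it is double-bonded to S9. S9 holds O3 and the formal positive charge, and the negative charge stands on O3. In partner B, C4 is the bare end of the triple bond and carries its hydrogen. C5 carries a chain that runs through two methylene groups to an ester group, and that ester takes no part in the bond changes. Two bonds form, C7-C4 and O3-C5. C7-S9 drops to a single bond, and C4-C5 ends as the double bond of the new ring. The ring as drawn has five atoms: C4, C5, O3, S9 and C7. In the product C4 keeps its hydrogen, C7 keeps its isopropyl group and becomes a stereocentre, and S9 stands between O3 and C7.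

The forecaster thought the isopropyl group on C7 would slow the approach of the two molecules. It reasoned that the ester group would be too remote to act on the triple bond, so the alkyne would behave as a plain terminal one. The forecaster expected this alkyne to be a poor partner because its straight framework would have to bend. It reasoned that joining two molecules into one would cost entropy and would add to the free-energy barrier. The forecaster concluded with a single figure for that barrier.

For the geometry, the forecaster expected the C7-C4 contact to be the more developed one. It reasoned that O3, the more electronegative end, would trail at C5. The forecaster pictured both contacts as still beyond bonding distance, and it guessed a length for each. The forecaster judged that a partly bent alkyne and a strong bonding interaction would put the transition state in the middle of the path.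

Now for the calculation, and a word on how its energies are counted. Energies are given in free energy (low modes after Grimme, 1 atm) at ωB97M-V/def2-TZVP//B3LYP-D3(BJ)/def2-SVP in the gas phase, unless something else is named, and a barrier is counted from the separated molecules. The saddle point between the two sides has a single imaginary frequency of 412i cm-1, and the path has a single stage.

Start with the carbon-carbon contact. The optimised structure has C7-C4 at 2.11 Å at the transition state. The forecast of 2.25 Å for C7-C4 is 0.14 Å longer than the calculated value and counts as a hit. Now the oxygen end of the chain. Here the structure shows O3-C5 at 2.34 Å. On that bond, the forecast of 2.40 Å for O3-C5 is 0.06 Å longer than the calculated value and counts as a hit. For scale, the product end has C7-C4 at 1.51 Å at the product end of the path and O3-C5 at 1.37 Å. The motion that carries the molecules across the saddle point is shared between the two new bonds: of the stretching of the two forming bonds in the imaginary mode, C7-C4 makes up 64%.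

Next comes the bill for reaching that shape. Each partner has to be pushed out of its relaxed form, and the two partners then interact. The 13.3 kcal/mol of electronic energy to distort partner A, the 11.7 kcal/mol of electronic energy to distort partner B and the electronic interaction energy of -18.0 kcal/mol between them add up to the barrier of 7.0 kcal/mol in electronic energy above the separated molecules at B3LYP-D3(BJ)/def2-SVP in the gas phase. Comparing the partners, the electronic distortion energy of partner B at B3LYP-D3(BJ)/def2-SVP in the gas phase, 11.7 kcal/mol, is smaller than that of partner A, 13.3 kcal/mol. The figure to carry forward is the free-energy one. Here the calculation arrives at a 35.5 kcal/mol barrier in free energy (low modes after Grimme, 1 atm) above the separated molecules at ωB97M-V/def2-TZVP//B3LYP-D3(BJ)/def2-SVP in the gas phase. The blind forecast of 30.0 kcal/mol for the barrier in free energy (low modes after Grimme, 1 atm) above the separated molecules at ωB97M-V/def2-TZVP//B3LYP-D3(BJ)/def2-SVP in the gas phase lies 5.5 kcal/mol under the calculated value. Over the whole step the computed balance is a reaction energy of -35.5 kcal/mol in free energy (low modes after Grimme, 1 atm) between the separate, relaxed molecules of the two sides at ωB97M-V/def2-TZVP//B3LYP-D3(BJ)/def2-SVP in the gas phase.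

Now to the electrons and the bonds themselves. Bond orders are Wiberg bond orders in the IAO basis and charges are IAO charges, at B3LYP-D3(BJ)/def2-SVP. Two orbital pairings are open between the partners. The gap from the HOMO of partner A to the LUMO of partner B at B3LYP-D3(BJ)/def2-SVP, 6.7 eV, is larger than the gap from the HOMO of partner B to the LUMO of partner A at B3LYP-D3(BJ)/def2-SVP, 5.5 eV. As for charge, partner B has given up 0.06 e of charge at the transition state, and partner A has taken up 0.06 e of charge at the transition state.

The new bonds show a C7-C4 bond order of 0.39 at the transition state and an O3-C5 bond order of 0.23. The bonds already in place show a C7-S9 bond order of 1.32, a C4-C5 bond order of 2.48 and an S9-O3 bond order of 1.15. The remaining question is how far along the path this saddle point stands. C7-C4 has covered 38% of the way to its product bond order, and O3-C5 has covered 21% of the way to its product bond order. On average the two forming bonds stand at 30% of their change in bond order, with a synchronicity of 0.72 at the transition state. The blind forecast that the transition state would be central does not hold: this is an early transition state.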